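Which bonds have to be made and which have to be broken in `FC(F)[C:8]1=[C:5](Cl)[C@@H:6]2CC[C@H:9]1[C:7]2=[O:3]>>[O+:3]#[C-:7].FC(F)[C:8]1=[CH:9]CC[CH:6]=[C:5]1Cl`? Two bonds break, C6-C7 and C9-C7, and you will find no pair of atoms that gains a bond it lacked in the reactant. As drawn, from left to right, this step is a cheletropic loss of carbon monoxide from a cyclic ketone to a diene.

Now read the reactant, `[O:3]=[C:7]1[C@H:6]2CC[C@@H:9]1[C:8](C(F)F)=[C:5]2Cl`, atom by atom. What is it? It is a bridged bicyclic ketone. Its two bridgehead carbons are C6 and C9, and three bridges run between them. The carbonyl carbon C7 alone forms the shortest bridge, and it carries O3. Two ring methylene groups form the second bridge. C5 and C8, joined by a double bond, form the third.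

What sits at the reacting atoms? C6 and C9 each carry one hydrogen, and each has one methylene neighbour. Beyond that, the two ends differ. C6 is bonded to C5, and C5 bears a chlorine atom. C9 is bonded to C8, and C8 bears the difluoromethyl group. You are therefore looking at two breaking bonds with different neighbours, and the reactant as drawn has no mirror relation between them.

What happens to the rest of the skeleton? Remove C7 and O3, and the carbon monoxide `[C-:7]#[O+:3]` stands on its own, with C7-O3 drawn as a triple bond. The carbons that remain make up the six-membered ring of the diene `FC(F)[C:8]1=[CH:9]CC[CH:6]=[C:5]1Cl`. Count around that ring and you pass C5, C6, the two methylene carbons, C9 and C8. C6-C5 rises to a double bond. C8-C9 rises to a double bond. C5-C8 drops to a single bond.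

Where are the substituents now? The chlorine atom is still on C5 and the difluoromethyl group is still on C8, and these two carbons are the inner pair of the diene. C6 and C9 are its outer pair, and each still carries its hydrogen. How far have the two breaking bonds come when the path crosses its saddle point?

Counted from the minimum at the reactant end of the path, the energies are electronic, at B3LYP-D3(BJ)/def2-SVP in the gas phase; how far a bond has come is measured by the share made of its change in Wiberg bond order from end to end of the path. 35.1 kcal/mol up to the saddle point, +7.4 kcal/mol from end to end of the path. At the saddle point C6-C7 measures 2.15 Å (bond order 0.37) and C9-C7 measures 2.07 Å (bond order 0.41). On the mean the two breaking bonds have come 57% of their way at the saddle point; the 333 steps of its class computed alike show a median of 58%, eight of ten between 56% and 60%: this step lies at the lower edge of that span. These steps split at their median reaction energy, +28.4 kcal/mol: the less uphill half has its saddle points at a median of 57%, the other half at 58%: in this class the two halves do not part clearly; this step is of the less uphill half. Three classes computed alike, in the order of their median reaction energies, each with that median and with the median of how far the bonds have come at its saddle points: a 1,3-dipolar cycloaddition of a nitrile imine to an alkyne, 149 steps: -107.9 kcal/mol, 15%; a [2+2] cycloaddition of two ketenes to a 4-alkylidene beta-lactone (the diketene type), 251 steps: -30.8 kcal/mol, 33%; this step's class, 333 steps: +28.4 kcal/mol, 58%.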